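On seeing the structures, the forecaster judged that neither molecule would activate the other in a complementary way. The step under discussion is `FC(F)(F)[C:9]([CH:7]=[CH2:3])=[CH2:4].Fc1c(F)c(F)c(C[CH:1]=[O:5])c(F)c1F>>Fc1c(F)c(F)c(C[C@@H:1]2[CH2:4][C:9](C(F)(F)F)=[CH:7][CH2:3][O:5]2)c(F)c1F`.

As drawn, from left to right, this step is a hetero-Diels-Alder reaction of a diene with a heterodienophile.

Partner A is `[CH2:3]=[CH:7][C:9](=[CH2:4])C(F)(F)F`, which bears C3, C4, C7 and C9, and partner B is `[O:5]=[CH:1]Cc1c(F)c(F)c(F)c(F)c1F`, which bears C1 and O5.

Read from the drawing, partner A supplies the four-carbon chain C4, C9, C7 and C3, and partner B supplies the two-atom unit C1 and O5. C4-C1 forms and C3-O5 forms, and a ring of six atoms closes that holds C1, C4, C9, C7, C3 and O5. C1-O5 drops to a single bond, C4-C9 and C7-C3 drop to single bonds, and C9-C7 rises to a double bond. The trifluoromethyl group stands on C9, and a methylene group links C1 to the pentafluorophenyl ring. In the product, C1 is a stereocentre as drawn.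

The forecaster reasoned that the trifluoromethyl group would lower the frontier orbitals of the diene and leave it electron poor. It reasoned that the pentafluorophenyl-bearing methylene would leave the carbonyl partner electron poor as well. The forecaster expected this mismatch to weigh on the barrier. The forecaster assumed that bringing two molecules together would add an entropic penalty to a free energy count.

For the two new bonds, the forecaster expected C1 to be the electrophilic site. It reasoned, probably mistakenly, that C4 would be the more nucleophilic diene terminus through its attachment to the carbon bearing the trifluoromethyl group; that electron-withdrawing group more likely leaves C3 the more nucleophilic end. The forecaster concluded that C4-C1 should form preferentially and that C3-O5 should trail it. The forecaster expected a shorter distance for C4-C1 at the transition state and a longer one for C3-O5. The forecaster pictured both partial bonds still well beyond their final lengths and the diene only partly distorted. The forecaster concluded that the transition state would be central.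

The calculation can now be taken in the same sequence: the barrier, then the two lengths, then the position of the transition state. The path runs in one stage.

The question of height comes next. The setting, unless another is named: free energy (harmonic, 1 atm), ωB97M-V/def2-TZVP//B3LYP-D3(BJ)/def2-SVP, the gas phase, with a barrier measured from the separated molecules. The electronic profile has an 18.2 kcal/mol barrier in electronic energy above the separated molecules at B3LYP-D3(BJ)/def2-SVP in the gas phase. The free-energy profile has a 40.2 kcal/mol barrier in free energy (harmonic, 1 atm) above the separated molecules at ωB97M-V/def2-TZVP//B3LYP-D3(BJ)/def2-SVP in the gas phase. The blind forecast of 29.0 kcal/mol for the barrier in free energy (harmonic, 1 atm) above the separated molecules at ωB97M-V/def2-TZVP//B3LYP-D3(BJ)/def2-SVP in the gas phase turned out 11.2 kcal/mol too low.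

The overall step carries a reaction energy of -12.0 kcal/mol in free energy (harmonic, 1 atm) between the separate, relaxed molecules of the two sides at ωB97M-V/def2-TZVP//B3LYP-D3(BJ)/def2-SVP in the gas phase. The electronic cost of reaching the saddle point can be divided between the two molecules. The electronic distortion energy of partner B at B3LYP-D3(BJ)/def2-SVP in the gas phase, 13.9 kcal/mol, is smaller than that of partner A, 26.0 kcal/mol. The same geometry has an electronic interaction energy of -21.6 kcal/mol between the two distorted partners at the transition state at B3LYP-D3(BJ)/def2-SVP in the gas phase. The frontier orbitals of the separate partners offer a further view. The gap from the HOMO of partner B to the LUMO of partner A at B3LYP-D3(BJ)/def2-SVP, 5.7 eV, is smaller than the gap from the HOMO of partner A to the LUMO of partner B at B3LYP-D3(BJ)/def2-SVP, 6.0 eV.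

The geometry of the saddle point comes next, bond by bond. The optimised exo transition state has a C4-C1 distance of 2.07 Å at the transition state. The forecast of 2.10 Å for C4-C1 turned out 0.03 Å too long, which counts as a hit. At the oxygen end, the same structure has a C3-O5 distance of 2.04 Å. The forecast of 2.30 Å for C3-O5 turned out 0.26 Å too long. The path ends with a C4-C1 distance of 1.53 Å at the product end of the path and a C3-O5 distance of 1.41 Å.

The position of the transition state is a question for bond orders and charges. Charges are IAO charges and bond orders are Wiberg bond orders in the IAO basis, at B3LYP-D3(BJ)/def2-SVP. The two new contacts show a bond order of 0.45 for C4-C1 at the transition state and a bond order of 0.35 for C3-O5. Within partner A, the carbon chain shows a bond order of 1.41 for C4-C9, a bond order of 1.38 for C9-C7 and a bond order of 1.48 for C7-C3. The carbonyl of partner B has a bond order of 1.47 for C1-O5. Across the pair, partner A has given up 0.18 e of charge at the transition state, and partner B has taken up 0.18 e of charge at the transition state. C4-C1 has covered 45% of the way to its product bond order at the transition state, and C3-O5 has covered 36% of the way to its product bond order. The two forming bonds have made 41% of their change in bond order on average. Concerning the position along the path, the blind forecast that the transition state would be central holds: the transition state is central.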